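Which bonds have to be made in `Br/[CH:3]=[CH:4]/[CH:6]=[CH2:7].O=C(C(F)(F)F)[C:8]1=[CH:5]CCC1>>O=C(C(F)(F)F)[C@@:8]12CCC[C@@H:5]1[C@H:3](Br)[CH:4]=[CH:6][CH2:7]2`? C7-C8 forms, between the methylene end of the open chain and the ring carbon that carries the carbonyl group. C3-C5 forms as well, between the carbon that carries bromine and the other alkene carbon of the ring. Three drawn double bonds give way: C4-C3 drops to a single bond, C7-C6 drops to a single bond, and C8-C5 drops to a single bond. C6-C4 rises to a double bond.

What does the product look like? It has a new six-membered ring through C3, C4, C6, C7, C8 and C5, and this ring shares C5 and C8 with the five-membered ring of the starting ketone. Bromine stays on C3, and the carbonyl group stays on C8.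

What kind of step is this? The step drawn here, read from left to right, is a Diels-Alder reaction. The ring that holds the reacting double bond sits under the diene's two inner atoms, and the group on that ring's reacting carbon points away from them. At the saddle point the reacting atoms form a ring of six atoms. The non-reacting carbonyl group on C8 is s-cis there, with its oxygen on the same side of its bond to C8 as the double bond C8-C5.

How high is the barrier, what does the reaction energy come to, and how far do these numbers differ from level to level? The saddle point and the minima on both sides were optimised at B3LYP-D3(BJ)/def2-SVP, and each other level here is a single point on those geometries. Energies are given in electronic energy at B3LYP-D3(BJ)/def2-SVP in the gas phase and a barrier is counted from the separated molecules, unless something else is named. The step has to pass a barrier that comes to 10.0 kcal/mol in electronic energy above the separated molecules at B3LYP-D3(BJ)/def2-SVP in the gas phase. Its balance is a reaction energy that comes to -40.6 kcal/mol in electronic energy between the separate, relaxed molecules of the two sides at B3LYP-D3(BJ)/def2-SVP in the gas phase.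

What does B3LYP/def2-SVP give as a single point? The calculation now has a barrier that comes to 24.1 kcal/mol in electronic energy above the separated molecules at B3LYP/def2-SVP//B3LYP-D3(BJ)/def2-SVP in the gas phase. Beside it stands a reaction energy that comes to -27.3 kcal/mol in electronic energy between the separate, relaxed molecules of the two sides at B3LYP/def2-SVP//B3LYP-D3(BJ)/def2-SVP in the gas phase. Set against B3LYP-D3(BJ)/def2-SVP, B3LYP/def2-SVP//B3LYP-D3(BJ)/def2-SVP raises the barrier, counted from the separated molecules, by 14.1 kcal/mol; both barriers are in electronic energy in the gas phase.

Which numbers come from ωB97X-D/def2-SVP, again as a single point? For the barrier there is a barrier that comes to 14.1 kcal/mol in electronic energy above the separated molecules at ωB97X-D/def2-SVP//B3LYP-D3(BJ)/def2-SVP in the gas phase. The two sides of the step are separated by a reaction energy that comes to -48.0 kcal/mol in electronic energy between the separate, relaxed molecules of the two sides at ωB97X-D/def2-SVP//B3LYP-D3(BJ)/def2-SVP in the gas phase. Set against B3LYP-D3(BJ)/def2-SVP, ωB97X-D/def2-SVP//B3LYP-D3(BJ)/def2-SVP raises the barrier, counted from the separated molecules, by 4.1 kcal/mol; both barriers are in electronic energy in the gas phase. Outside that comparison, for steps of this kind the more reliable ωB97M-V/def2-TZVP puts the reaction energy about 6 kcal/mol higher than ωB97X-D/def2-SVP does, which would make it about -42 kcal/mol for this step. ωB97M-V/def2-TZVP also gives this step a barrier of 17.6 kcal/mol.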